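Exam question: how do the ring `O=c1o[cH:5][cH:6][cH:3][c:9]1C(F)(F)F` and the alkyne `C[C:4]#[C:1]OC` combine, and how high is the barrier on the way?

In the ring, C5 carries a hydrogen and the ring oxygen, and C9 carries the trifluoromethyl group next to the carbonyl carbon. C3 and C6 stand between them, each with a hydrogen. On the alkyne, C1 carries the methoxy group and C4 a methyl group. The reaction as drawn is `O=c1o[cH:5][cH:6][cH:3][c:9]1C(F)(F)F.CO[C:1]#[C:4]C>>CO[C:1]1=[C:4](C)[C@@H:5]2OC(=O)[C@@:9]1(C(F)(F)F)[CH:3]=[CH:6]2`. The step drawn here, read from left to right, is a Diels-Alder reaction of a 2-pyrone with an alkyne. Two bonds form, C9-C1 and C5-C4. In the product, C1-C4 is drawn as a double bond, and so is C3-C6.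

The forecaster reasoned that both new bonds would form through one transition state, on a path of one stage. The forecaster judged C5 to be the most electrophilic end of the ring, since it should bear the largest coefficient of the empty orbital and carry only a hydrogen. C4 was expected to be the nucleophilic end of the alkyne. The forecaster concluded that C4 would attack C5 and that C9-C1 would close later on the descent. The transition state should sit around the middle of the path. The forecaster thought that the donor-acceptor match of the two partners would lower the barrier.

Throughout, energies are given in electronic energy at B3LYP-D3(BJ)/def2-SVP in the gas phase, unless something else is named, and a barrier is counted from the complex of the two partners. Further, by bond order is meant the Wiberg bond order in the IAO basis, by charge the IAO charge.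

The bonds to look at are C9-C1 and C5-C4. 2% into the stretch of the path in which the bonds change, the electronic energy at B3LYP-D3(BJ)/def2-SVP in the gas phase stands at 13.4 kcal/mol above the complex of the two partners; C9-C1 is 3.05 Å long (bond order 0.03), C5-C4 is 2.43 Å long (0.09).

Where does the transition state lie? The transition state lies at 27% of the stretch of the path in which the bonds change. The blind forecast that the transition state would be central does not hold: the two forming bonds have made 33% of their change in bond order at the transition state, on average: by that measure (under 40% early, over 60% late) it is early; where it lies on the way, in per cent of the stretch, is another measure.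

How high is the barrier? The calculation gives a 28.0 kcal/mol barrier in electronic energy above the complex of the two partners at ωB97M-V/def2-TZVP//B3LYP-D3(BJ)/def2-SVP in the gas phase and a 24.6 kcal/mol barrier in electronic energy above the complex of the two partners at B3LYP-D3(BJ)/def2-SVP in the gas phase. The blind forecast of 22.0 kcal/mol for the barrier in electronic energy above the complex of the two partners at B3LYP-D3(BJ)/def2-SVP in the gas phase lies 2.6 kcal/mol under the calculated value.

Do C9-C1 and C5-C4 change together or one after the other? The blind forecast that C5-C4 would change before C9-C1 along the path holds: along the path C5-C4 changes before C9-C1. In figures, C5-C4 reaches half of its change at 26% of the stretch of the path in which the bonds change, and C9-C1 reaches half of its change at 61% of that stretch. As for the shape of the path, the blind forecast that the path would run in one stage holds: along the path the bonds change in one stage.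

Now look again at C9-C1 and C5-C4. 75% into the stretch of the path in which the bonds change, the electronic energy at B3LYP-D3(BJ)/def2-SVP in the gas phase stands at 2.8 kcal/mol above the complex of the two partners; C9-C1 is 2.08 Å long (bond order 0.62), C5-C4 is 1.54 Å long (0.94). The point at 75% of that stretch is not the path's end: its energy stands 35.3 kcal/mol above the minimum at the product end of the path. The step as a whole has a -32.5 kcal/mol reaction energy in electronic energy between the minima at the two ends of the path at B3LYP-D3(BJ)/def2-SVP in the gas phase.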